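`FC(F)(F)c1cccc([N:9]=[N+:4]=[N-:3])c1.N#C[C:6](C#N)=[CH2:8]`

The bonds to make are N9-C8 and N3-C6, in the reaction as drawn: `FC(F)(F)c1cccc([N:9]=[N+:4]=[N-:3])c1.N#C[C:6](C#N)=[CH2:8]>>N#C[C:6]1(C#N)[N:3]=[N:4][N:9](c2cccc(C(F)(F)F)c2)[CH2:8]1`. N9 is the azide nitrogen on the aryl ring, and it forms a new bond to the methylene end C8. N3 is the terminal azide nitrogen, and it forms a new bond to C6, the carbon carrying both cyano groups. C8-C6 drops to a single bond, and so does N9-N4. The product carries a five-membered ring. As drawn, from left to right, this step is a 1,3-dipolar cycloaddition of an azide to an alkene.

Note to self: this step has one saddle point, yet what is "the barrier"? Which kind of energy do I quote, and where do I start counting? Here the level is ωB97M-V/def2-TZVP//B3LYP-D3(BJ)/def2-SVP in the gas phase, energies are told in electronic energy and a barrier is measured from the separated molecules, save where something else is named.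

Start with the bare number: the calculation gives a barrier of 16.3 kcal/mol above the separated molecules, in electronic energy at ωB97M-V/def2-TZVP//B3LYP-D3(BJ)/def2-SVP in the gas phase. The next rung of the ladder has a barrier of 17.1 kcal/mol above the separated molecules, in electronic energy with zero-point energy at ωB97M-V/def2-TZVP//B3LYP-D3(BJ)/def2-SVP in the gas phase. One rung on, the saddle point stands at a barrier of 16.9 kcal/mol above the separated molecules, in enthalpy at ωB97M-V/def2-TZVP//B3LYP-D3(BJ)/def2-SVP in the gas phase. Now the rung that needs care. Here I find a barrier of 29.1 kcal/mol above the separated molecules, in free energy (harmonic, 1 atm) at ωB97M-V/def2-TZVP//B3LYP-D3(BJ)/def2-SVP in the gas phase. Written as a shift on the double-zeta numbers, the barrier, counted from the separated molecules, rises by 12.8 kcal/mol when free energy (harmonic, 1 atm) takes the place of electronic energy at B3LYP-D3(BJ)/def2-SVP in the gas phase. Changing the standard state gives a barrier of 27.2 kcal/mol above the separated molecules, in free energy (harmonic, 1 M) at ωB97M-V/def2-TZVP//B3LYP-D3(BJ)/def2-SVP in the gas phase.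

Then the soft vibrations. The treatment of low modes after Grimme gives each vibration an entropy between that of a harmonic oscillator and that of a free rotor, closer to the rotor the softer the vibration, while zero-point energy and enthalpy stay harmonic. Applied to this saddle point, it gives a barrier of 30.5 kcal/mol above the separated molecules, in free energy (low modes after Grimme, 1 atm) at ωB97M-V/def2-TZVP//B3LYP-D3(BJ)/def2-SVP in the gas phase. Its partner on the other standard state is a barrier of 28.6 kcal/mol above the separated molecules, in free energy (low modes after Grimme, 1 M) at ωB97M-V/def2-TZVP//B3LYP-D3(BJ)/def2-SVP in the gas phase.

So far every count began at the separated molecules. The two partners also form a complex, and that minimum is a starting point of its own. From there the calculation has a barrier of 21.0 kcal/mol above the complex of the two partners, in electronic energy at ωB97M-V/def2-TZVP//B3LYP-D3(BJ)/def2-SVP in the gas phase. The free-energy counterpart is a barrier of 24.9 kcal/mol above the complex of the two partners, in free energy (harmonic, 1 atm) at ωB97M-V/def2-TZVP//B3LYP-D3(BJ)/def2-SVP in the gas phase. With soft vibrations treated as above, the same zero carries a barrier of 23.2 kcal/mol above the complex of the two partners, in free energy (low modes after Grimme, 1 atm) at ωB97M-V/def2-TZVP//B3LYP-D3(BJ)/def2-SVP in the gas phase.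

How far apart do the two zeros lie on the double-zeta numbers? Counted from the complex of the two partners the barrier in electronic energy at B3LYP-D3(BJ)/def2-SVP in the gas phase is 6.4 kcal/mol higher than counted from the separated molecules. One caution: in a basis of this size each partner borrows the other's basis functions once the two are close, which lowers the complex and the transition state by a few kcal/mol against the separated molecules (basis-set superposition).

Where does the step lead, once the ring has closed? The calculation ends on a reaction energy that comes to -15.4 kcal/mol between the minima at the two ends of the path, in electronic energy at ωB97M-V/def2-TZVP//B3LYP-D3(BJ)/def2-SVP in the gas phase. The geometry level has a reaction energy that comes to -10.1 kcal/mol between the minima at the two ends of the path, in electronic energy at B3LYP-D3(BJ)/def2-SVP in the gas phase.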